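Question: how high is the barrier of this step, and how does that number depend on what is counted?

The step as drawn is `Fc1c(F)c(F)c([C:3]([O:2][CH2:5][C:9]#[CH:6])=[CH2:4])c(F)c1F>>Fc1c(F)c(F)c([C:3](=[O:2])[CH2:4][CH:6]=[C:9]=[CH2:5])c(F)c1F`. On the left, C3 bears a pentafluorophenyl ring and O2, and a double bond joins it to the methylene end C4. O2 is bonded to the methylene carbon C5, and C5 is bonded to the alkyne carbon C9, whose triple-bond partner C6 holds a hydrogen. Reading across, C4-C6 forms, O2-C5 breaks, C3-O2 rises to a double bond, C4-C3 drops to a single bond, C6-C9 drops from a triple to a double bond and C5-C9 gains double-bond character. As drawn, from left to right, this step is a propargyl Claisen-type [3,3]-sigmatropic rearrangement to an allene. At the transition state the reacting atoms form a ring of six atoms.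

The forecaster reasoned that the linear alkyne has to bend toward C4 and that this would add to the barrier. The forecaster expected the forming aryl ketone to lower the barrier again. The forecaster judged the change from alkyne to allene to be less favourable than an exchange of alkenes. It reasoned that the strong carbonyl double bond and the new carbon-carbon single bond should still put the product below the reactant.

For the height of the climb, barriers are counted from the reactant at its lowest located minimum; unless something else is named they are given in electronic energy, in the gas phase, at ωB97M-V/def2-TZVP//B3LYP-D3(BJ)/def2-SVP. The calculation finds a 29.3 kcal/mol barrier in electronic energy above the reactant at its lowest located minimum at ωB97M-V/def2-TZVP//B3LYP-D3(BJ)/def2-SVP in the gas phase. The blind forecast of 30.0 kcal/mol for the barrier in electronic energy above the reactant at its lowest located minimum at ωB97M-V/def2-TZVP//B3LYP-D3(BJ)/def2-SVP in the gas phase lies 0.7 kcal/mol over the calculated value and counts as a hit.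

Now the kind of energy changes, one term at a time. Zero-point energy brings a 27.9 kcal/mol barrier in electronic energy with zero-point energy above the reactant at its lowest located minimum at ωB97M-V/def2-TZVP//B3LYP-D3(BJ)/def2-SVP in the gas phase. Enthalpy shows a 27.5 kcal/mol barrier in enthalpy above the reactant at its lowest located minimum at ωB97M-V/def2-TZVP//B3LYP-D3(BJ)/def2-SVP in the gas phase. The harmonic free energy comes to a 28.9 kcal/mol barrier in free energy (harmonic, 1 atm) above the reactant at its lowest located minimum at ωB97M-V/def2-TZVP//B3LYP-D3(BJ)/def2-SVP in the gas phase. The treatment of low modes gives a 28.5 kcal/mol barrier in free energy (low modes after Grimme, 1 atm) above the reactant at its lowest located minimum at ωB97M-V/def2-TZVP//B3LYP-D3(BJ)/def2-SVP in the gas phase.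

The standard state is the reference to which a free energy refers, a set amount of dissolved substance per litre in place of a set gas pressure. The molar standard state brings a 28.9 kcal/mol barrier in free energy (harmonic, 1 M) above the reactant at its lowest located minimum at ωB97M-V/def2-TZVP//B3LYP-D3(BJ)/def2-SVP in the gas phase. With the low modes treated, it brings a 28.5 kcal/mol barrier in free energy (low modes after Grimme, 1 M) above the reactant at its lowest located minimum at ωB97M-V/def2-TZVP//B3LYP-D3(BJ)/def2-SVP in the gas phase.

Next the geometries stay and the method changes. With the saddle point and the minima on both sides kept as optimised at B3LYP-D3(BJ)/def2-SVP, the barrier in electronic energy above the reactant at its lowest located minimum in the gas phase comes to 23.9 kcal/mol at B3LYP-D3(BJ)/def2-SVP, 27.6 kcal/mol at M06-2X/6-31G(d), 30.0 kcal/mol at M06-2X/def2-TZVP, 29.6 kcal/mol at ωB97X-D/def2-TZVP and 29.3 kcal/mol at ωB97M-V/def2-TZVP. Taken one at a time, going from B3LYP-D3(BJ)/def2-SVP to M06-2X/6-31G(d)//B3LYP-D3(BJ)/def2-SVP, in electronic energy in the gas phase, raises the barrier, counted from the reactant at its lowest located minimum, by 3.7 kcal/mol. In the same way, going from B3LYP-D3(BJ)/def2-SVP to M06-2X/def2-TZVP//B3LYP-D3(BJ)/def2-SVP, in electronic energy in the gas phase, raises the barrier, counted from the reactant at its lowest located minimum, by 6.1 kcal/mol. Finally, going from B3LYP-D3(BJ)/def2-SVP to ωB97X-D/def2-TZVP//B3LYP-D3(BJ)/def2-SVP, in electronic energy in the gas phase, raises the barrier, counted from the reactant at its lowest located minimum, by 5.7 kcal/mol.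

What remains is where the step leads. The step ends with a -23.6 kcal/mol reaction energy in electronic energy between the minima at the two ends of the path at ωB97M-V/def2-TZVP//B3LYP-D3(BJ)/def2-SVP in the gas phase. The calculation also holds a -23.6 kcal/mol reaction energy in electronic energy between the separate, relaxed molecules of the two sides at ωB97M-V/def2-TZVP//B3LYP-D3(BJ)/def2-SVP in the gas phase. The step also shows a -26.0 kcal/mol reaction energy in electronic energy between the minima at the two ends of the path at B3LYP-D3(BJ)/def2-SVP in the gas phase. The blind forecast of -18.0 kcal/mol for the reaction energy in electronic energy between the separate, relaxed molecules of the two sides at ωB97M-V/def2-TZVP//B3LYP-D3(BJ)/def2-SVP in the gas phase lies 5.6 kcal/mol over the calculated value.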